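`O(C)c1c[c:2]([C@@H:1]2[CH2:5][CH2:7][CH2:4][CH2:3][C@H:8]2[c:6]2cc(O)c(cc2)OC)cc(c1OC)OC`

The carbon ring C8-C3-C4-C7-C5-C1 is the part that moves, and you asked what it costs to move it. Here is the molecule: `O(C)c1c[c:2]([C@@H:1]2[CH2:5][CH2:7][CH2:4][CH2:3][C@H:8]2[c:6]2cc(O)c(cc2)OC)cc(c1OC)OC`. One aryl ring, bearing a methoxy group and a hydroxyl, joins the carbon ring through C6 at C8, and the other, bearing its methoxy groups, joins through C2 at C1. The ring carbons C3, C4, C7 and C5 carry hydrogens alone. The step is a cyclohexane ring moving out of its chair. Every bond stays in place along the path. Behind both energies and geometries stands OrbMol v2, a neural network potential.

The forecaster judged from the drawing that the aryl groups on neighbouring C8 and C1 were both equatorial, which made this the trans isomer, with the groups gauche and their faces partly stacked. That contact seemed to cost some crowding, though dispersion between the electron-rich rings looked likely to pay much of it back. The forecaster reasoned that the unsubstituted carbons C3, C4, C7 and C5 could do most of the flattening, leaving the C6-C8-C1-C2 arrangement roughly intact and the barrier near that of bare cyclohexane. A little extra seemed reasonable, as changing the torsion about C8-C1 strained the aryl contact and the substituted carbons resisted eclipsing. In the twist-boat, the forecaster pictured both aryl groups pseudo-equatorial, neither in a flagpole position, with part of the stacking lost and the rings turned a little. The methoxy groups and the hydroxyl were judged remote, weak dispersive partners, with no hydrogen bond changing along the path. The end state was therefore placed a little above the gap in the parent ring.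

Now for the calculation. C6 on C8 is equatorial and C2 on C1 is equatorial in the starting chair. A chair lies at the start and a twist-boat at the end. The total pucker of the ring moves from 0.58 Å through 0.60 Å at the transition state to 0.78 Å. Counting starts at the starting form, with gas-phase electronic energy. The ring crosses a saddle point 11.2 kcal/mol above the start. The barrier rests on one starting conformer. For the barrier the guess was 11.0 kcal/mol, 0.2 kcal/mol too low. The potential approximates ωB97M-V in def2-TZVPD. The second minimum sits 6.3 kcal/mol above the first. The guess of 6.5 kcal/mol for end minus start was 0.2 kcal/mol too high. The twist-boat faces a barrier of 4.9 kcal/mol for the way back. This is the first leg of a ring inversion; the way on to the other chair was not computed.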